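What does this step look like at its saddle point, and how high does that saddle point stand?

I write the step down. `CC(C)(c1c[c:4]([O-:7])c(cc1OC(CCCN)=O)C(C)(C)C)C.[CH3:2][Br:9]>>CC(C)(C)c1[c:4](cc(C(C)(C)C)c(OC(=O)CCCN)c1)[O:7][CH3:2].[Br-:9]`

The step is a substitution of halide by an aryloxide.

Now I read the structures. O7 carries the negative charge and sits on the ring carbon C4. C2 is a methyl carbon, and it bears Br9. One bond forms, O7-C2. One bond breaks, C2-Br9. On the product side bromide stands alone as an anion.

What sits near the reacting atoms? One ring neighbour of C4 carries a tert-butyl group. The other ring neighbour carries hydrogen. The ring carbon para to C4 bears the ester oxygen, and the chain of that ester ends in an amino group. C2 itself carries three hydrogens and nothing else besides Br9.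

That gives me my questions. How long are the two changing bonds at the transition state? How straight is the line through the three reacting atoms? What do the bond orders say? Which partner gives up electrons?

I take the lengths now. The transition state has lengths of 2.02 Å for O7-C2 and 2.34 Å for C2-Br9 at the saddle point. Beside that I set C2-Br9 at 1.96 Å at the reactant end of the path. On the other side of the step I note an O7-C2 distance of 1.43 Å at the path's end.

Next, the line through the three atoms. The optimised structure has O7-C2-Br9 at 177° at the saddle point.

Now the bond orders, and I fix their meaning: charges and Wiberg bond orders stem from GFN2-xTB. I read an O7-C2 bond order of 0.35 at the transition state and a C2-Br9 bond order of 0.56. What about the bond that ties O7 to the ring? The calculation shows a C4-O7 bond order of 1.30.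

Which partner gives electrons? The substrate has given up charge at the transition state, and the bromomethane has taken up charge at the saddle point.

Only the height remains.

The energies and coordinates stem from a neural network potential named OrbMol v2.

The zero is the complex of both partners, with gas-phase electronic energy, save where noted.

This step has a barrier of 10.8 kcal/mol. The path started from a single starting conformer. The potential imitates ωB97M-V in def2-TZVPD.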